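`FC(F)(F)c1ccc([N:8]=[N+:2]=[N-:4])cc1.C[C:5]#[C:3]CO>>C[c:5]1[n:8](-c2ccc(C(F)(F)F)cc2)[n:2][n:4][c:3]1CO`

`FC(F)(F)c1ccc([N:8]=[N+:2]=[N-:4])cc1.CC[C:3]#[C:5]C>>CC[c:3]1[n:4][n:2][n:8](-c2ccc(C(F)(F)F)cc2)[c:5]1C`

The two reactions shown share their class: either one, taken from left to right as drawn, is a 1,3-dipolar cycloaddition of an azide to an alkyne.

Common to both: the azide, joined through N8 to a benzene ring with a trifluoromethyl group at the opposite ring position, and a methyl group on C5 of the alkyne. So the left-hand side of the hydroxymethyl member is two molecules, that azide and an alkyne with its triple bond between C5 and C3; the left-hand side of the ethyl member is the same azide and a second alkyne, also with its triple bond between C5 and C3. Each right-hand side is a single molecule, a triazole, with a ring of five atoms: N8, N2, N4, C3, C5.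

Two new bonds stand on the right-hand side of both members: N8-C5 and N4-C3. Gone are the triple bond between C5 and C3, the two drawn double bonds of the azide chain, N8-N2 and N2-N4, and the formal charges on N2 and N4. Those three atom pairs stay linked, now as bonds of the ring.

The one changed group sits on C3, an atom whose bonds change, on both sides of each reaction. In both members it joins C3 through a methylene carbon, next to that atom. The difference lies further off, two bonds from C3: the methylene carbon carries a hydroxyl group in the hydroxymethyl member and a methyl group in the ethyl member.

Only the medium changes; the reaction energies stay electronic and at B3LYP-D3(BJ)/def2-SVP; the same structures, those optimised in the gas phase, are used in both media; lower means more negative or less positive, and a lower member is named only where the two differ by more than 1.0 kcal/mol; a reaction energy is, for both members, the difference between the separate, relaxed molecules of the two sides, left-hand side subtracted from right-hand side.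

For the reaction energy in the gas phase the calculation returns -70.9 kcal/mol for the hydroxymethyl member and -68.2 kcal/mol for the ethyl member; the difference comes to 2.7 kcal/mol, and the lower value belongs to the hydroxymethyl member.

In a conductor-like polarizable continuum model of toluene the hydroxymethyl member shows a reaction energy of -71.4 kcal/mol, the ethyl member one of -69.1 kcal/mol; the hydroxymethyl member's reaction energy is the lower of the two, by 2.3 kcal/mol.

Run the ethyl member's reaction forwards and the hydroxymethyl member's backwards, on paper: the energy of that exchange is the ethyl member's reaction energy less the hydroxymethyl member's.

From the gas phase to the conductor-like model of toluene, -0.5 kcal/mol is the shift of the hydroxymethyl member's reaction energy and -0.9 kcal/mol that of the ethyl member's; that takes the difference from +2.7 kcal/mol to +2.3 kcal/mol: a change of 0.4 kcal/mol.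

For this class the count runs over 420 pairs, which draw on 327 reactions: 0.2 kcal/mol is the median size of a difference's change, 0.6 kcal/mol that of a reaction energy's shift; in eight pairs out of ten the change is 0.6 kcal/mol or less; ranking is possible in the gas phase for 264 pairs: in the conductor-like model of toluene the ranking comes out the same in 237, opposite in none, too close to call in 27; that count includes this pair.

For a pair of the class that was not counted, the difference in the conductor-like model of toluene can be put equal to the one in the gas phase, a rule that is off by 0.6 kcal/mol or less eight times out of ten; in 237 of the 264 ranked pairs the lower member stays the same; single reaction energies are shifted at least twice as much, 0.6 kcal/mol against 0.2 kcal/mol in the median; agreement between the two settings is counted; the accuracy of the continuum model is a separate matter.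

In this pair the difference changes by 0.4 kcal/mol, within the rule's 0.6 kcal/mol; the hydroxymethyl member stays the lower member, in the gas phase and in the conductor-like model of toluene.

How often such an estimate holds was counted on some computed cases of the class; for further cases it may hold less often.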